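`C[Si](C)(C)[C:8]1=[CH:2][C@H:9](C)[C:7](=O)[O:6][CH2:3]1`

The ring of the reactant is six-membered and holds one oxygen atom. A trimethylsilyl group sits on C8, one end of the ring's carbon-carbon double bond, and C2, the other end, bears a single hydrogen. C9, the neighbour of C2, carries a methyl group and a hydrogen and is a stereocentre. C7, the neighbour of C9, is the carbonyl carbon of an ester group. Its single-bonded oxygen O6 leads on to the methylene carbon C3, which is joined back to C8. The reaction as drawn is `C[Si](C)(C)[C:8]1=[CH:2][C@H:9](C)[C:7](=O)[O:6][CH2:3]1>>C[Si](C)(C)[C:8](/[CH:2]=[CH:9]\C)=[CH2:3].O=[C:7]=[O:6]`.

As drawn, from left to right, this step is a retro-hetero-Diels-Alder loss of carbon dioxide from a 3,6-dihydro-2-pyranone to a diene.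

The drawing shows what must change. C9-C7 and C3-O6 break. C9-C2 rises to a double bond. C8-C3 rises to a double bond as well, and C2-C8 drops to a single bond. O6-C7 rises to a double bond. The chain C3, C8, C2, C9 is the diene, with the trimethylsilyl group on C8 and the methyl group on C9, and C7 leaves with its two oxygens as carbon dioxide.

From these structures one would expect a single continuous stage with one transition state. The forecaster pictured the electrons of the two breaking bonds and of the C8-C2 double bond shifting around the ring at once. Which bond should loosen sooner? The forecaster reasoned that stretching C3-O6 would place partial positive charge on C3, where the neighbouring double bond and the carbon-silicon bond should stabilise it, but was probably mistaken about the carbon-silicon bond, which sits on the middle carbon of the allyl unit, roughly at right angles to its pi orbitals. O6 should take partial negative charge and should share it with the carbonyl oxygen. The forecaster judged that C9-C7 would get less polar assistance from its methyl group. The forecaster concluded that the carbon-oxygen bond would run ahead and that the carbon-carbon bond would catch up near the end of the step. The forecaster argued that the height of the barrier would come from breaking two strong sigma bonds. The growing carbon-oxygen double bond and the diene conjugation should partly repay that breaking, so the transition state should sit near the middle of the path.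

Now the path itself. The level is B3LYP-D3(BJ)/def2-SVP in the gas phase and the energies are given in electronic energy, unless something else is named; a barrier is counted from the minimum at the reactant end of the path. By bond order is meant the Wiberg bond order in the IAO basis, by charge the IAO charge. The quantities to watch are the lengths and bond orders of C9-C7 and C3-O6, the two ring bonds that break.

On the climb the eye goes to these two bonds: 24% into the stretch of the path in which the bonds change, the electronic energy at B3LYP-D3(BJ)/def2-SVP in the gas phase stands at 32.3 kcal/mol above the minimum at the reactant end of the path; C9-C7 is 1.57 Å long (bond order 0.88), C3-O6 is 1.89 Å long (0.67). Attention then moves to the top of the climb. Where in the bond changes does it lie? The transition state comes at 53% of the stretch of the path in which the bonds change. At that summit the eye returns to the same two ring bonds: 53% into the stretch of the path in which the bonds change, the electronic energy at B3LYP-D3(BJ)/def2-SVP in the gas phase stands at 45.1 kcal/mol above the minimum at the reactant end of the path; C9-C7 is 1.80 Å long (bond order 0.58), C3-O6 is 2.19 Å long (0.28).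

How high is the summit? The saddle point stands at a barrier in electronic energy above the minimum at the reactant end of the path at B3LYP-D3(BJ)/def2-SVP in the gas phase that comes to 45.1 kcal/mol. Beside it stands a barrier in electronic energy above the minimum at the reactant end of the path at ωB97M-V/def2-TZVP//B3LYP-D3(BJ)/def2-SVP in the gas phase that comes to 51.3 kcal/mol. The blind forecast of 41.0 kcal/mol for the barrier in electronic energy above the minimum at the reactant end of the path at B3LYP-D3(BJ)/def2-SVP in the gas phase came out 4.1 kcal/mol too low. As for the location of the summit, the blind forecast that the transition state would be central holds: judged by how far the bond changes have come, the transition state is central.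

Do the bonds change together or one after the other? At the summit, C3-O6 is further along than C9-C7 at the transition state. C3-O6 reaches half of its change at 41% of the stretch of the path in which the bonds change, and C9-C7 reaches half of its change at 59% of that stretch. Turning to the sequence: the blind forecast that C3-O6 would change before C9-C7 along the path holds: along the path C3-O6 changes before C9-C7. How many stages does the path pass through? The forecast that the path would run in one stage holds: the path has a single stage.

The descent offers one more look at both ring bonds: 97% into the stretch of the path in which the bonds change, the electronic energy at B3LYP-D3(BJ)/def2-SVP in the gas phase stands at 23.0 kcal/mol above the minimum at the reactant end of the path; C9-C7 is 2.35 Å long (bond order 0.09), C3-O6 is 2.46 Å long (0.03). At 97% of that stretch the path is not yet at its end: the energy there lies 23.2 kcal/mol above the minimum at the product end of the path. The calculation gives a -0.2 kcal/mol reaction energy in electronic energy between the minima at the two ends of the path at B3LYP-D3(BJ)/def2-SVP in the gas phase.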